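The bonds that have to be made and broken stand in `CC(C)(C)[S@:9](=[O:8])[S:6][CH2:4]c1cccc(F)c1>>CC(C)(C)[S:9][OH:8].Fc1cccc([CH:4]=[S:6])c1`: H4-O8 is new on the product side, while H4-C4 and S6-S9 are gone. As drawn, from left to right, this step is a syn elimination of a thiosulfinate over five centres, giving a thiocarbonyl compound and a sulfenic acid. The left side holds one molecule, the thiosulfinate. Its S9 is the sulfinyl sulfur: the drawing gives it a defined configuration, a tert-butyl group and a double bond to O8, and a single bond links it to the second sulfur, S6. S6 is bonded in turn to C4, a benzylic methylene carbon, and H4 is one of the two hydrogens on C4. The aryl group on C4 is a phenyl ring with a fluorine meta to the ring carbon that carries C4. O8 is the atom that receives H4, and it belongs to the same sulfur whose link to S6 is lost. The right side holds two molecules. One is the sulfenic acid, in which the tert-butyl group stands on S9 and O8 bears the former H4; S9 is drawn there with no configuration. The other is the thiocarbonyl compound, an aromatic thioaldehyde. S9-O8 drops to a single bond, and C4-S6 rises to a double bond. At the transition state, H4, O8, S9, S6 and C4 form a ring of five atoms. Everything here is at B3LYP-D3(BJ)/def2-SVP in the gas phase, the geometries and harmonic frequencies too; throughout this class one molecule becomes two; both reaction energies are taken between the separate, relaxed molecules of the two sides, the reactant side's energy being taken off the product side's; 298.15 K, every species an ideal gas at 1 atm; the entropy term means minus the temperature times the entropy of the product side less that of the reactant side, so lost entropy shows as a plus. The correction of this step is -14.0 kcal/mol: its reaction energy is 14.5 kcal/mol in electronic energy and 0.5 kcal/mol in free energy. By itself the entropy term is -12.3 kcal/mol: each of the two products has translation and rotation of its own, where the one reactant had a single share; the remaining -1.7 kcal/mol of the correction comes from zero-point energy and thermal enthalpy. Across all classes, over 8,900 computed steps in which one molecule becomes two (none larger than 27 non-hydrogen atoms), the middle one of the corrections is -15.2 kcal/mol; four in five stay between -17.1 kcal/mol and -13.4 kcal/mol; so the rule by the count of molecules reads, for a step of no known class: its electronic reaction energy less 15.2 kcal/mol, with 1.9 kcal/mol as the margin. That margin comes from the steps counted, most of which lose a small molecule, and does not hold for every class: many steps that split a molecule take off about 18 kcal/mol. Within the class, over 96 counted steps, the correction has its median at -14.2 kcal/mol; -15.5 kcal/mol to -13.5 kcal/mol holds four of five; this step's own correction lies inside that range. The reaction energy in free energy of a further step of this class is estimated as its electronic reaction energy less 14.2 kcal/mol, the margin being 1.3 kcal/mol, that range's farthest reach from its median, which covers at least four in five of the counted steps; what the margin covers is the correction's spread, not the error of a reaction energy. On this step, by the count of molecules alone, 14.5 kcal/mol less 15.2 kcal/mol gives -0.7 kcal/mol, which lies 1.2 kcal/mol from the computed 0.5 kcal/mol: inside the count's margin of 1.9 kcal/mol. The class's rule, worked likewise: 14.5 kcal/mol less 14.2 kcal/mol gives 0.3 kcal/mol, and that lies 0.2 kcal/mol from the computed 0.5 kcal/mol, inside the class's margin of 1.3 kcal/mol; on this step the class's rule is the closer of the two.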